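`CN(C)[C:7]([O:6][CH2:1][C:4](c1ccccn1)=[CH2:5])=[S:3]`

Read the drawing from the reacting atoms outward: C7 carries a dimethylamino group, C4 carries a pyridine ring joined through the ring carbon next to its nitrogen, and C1 and C5 are methylene carbons on either side of C4: `CN(C)[C:7]([O:6][CH2:1][C:4](c1ccccn1)=[CH2:5])=[S:3]>>CN(C)[C:7](=[O:6])[S:3][CH2:5][C:4](c1ccccn1)=[CH2:1]`. The step drawn here, read from left to right, is a concerted [3,3] rearrangement of an O-allylic thiono compound to the S-allylic thiolo compound.

In the reactant, C7 is doubly bonded to S3 and singly bonded to O6. O6 is bonded to C1, and C1 to C4, while C4 is doubly bonded to C5, a methylene end. C4 is the middle carbon of the three-carbon unit C1, C4, C5. S3 has C7 as its only neighbour, and C5 has C4 as its only neighbour among the heavy atoms. In this step, S3-C5 forms between the sulfur and that methylene end, and O6-C1 breaks. C7-O6 rises to a double bond, and S3-C7 drops to a single bond. C1-C4 rises to a double bond, and C4-C5 drops to a single bond. At the saddle point the reacting atoms form a ring of six atoms, in a chair. The product has its carbonyl group at C7, with S3 as the link to C5, and C1 is the new methylene end of the double bond on C4.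

The geometries come from B3LYP-D3(BJ)/def2-SVP; the barriers, electronic energies in the gas phase, count from the reactant at its lowest located minimum. At B3LYP/def2-SVP this step's barrier is 28.8 kcal/mol, at B3LYP-D3(BJ)/def2-SVP 27.4 kcal/mol: a move by -1.4 kcal/mol. For that change the class's median is -2.2 kcal/mol over 201 steps computed alike; eight of ten lie between -3.5 kcal/mol and -1.0 kcal/mol; this step lies inside that span. Take the barrier at B3LYP/def2-SVP of a next step computed alike and add the median of its class; the barrier at B3LYP-D3(BJ)/def2-SVP should lie within 1.3 kcal/mol of that: of the steps counted, eight of ten or more bear that out. For this step the sum of 28.8 kcal/mol and the median is 26.6 kcal/mol; the barrier at B3LYP-D3(BJ)/def2-SVP is 27.4 kcal/mol, 0.8 kcal/mol away, within the allowance; without the median the distance is 1.4 kcal/mol. This step is one of the 201 steps counted.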